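In `CO[C:5]#[CH:2].C1CO[BH:1]O1>>CO/[CH:5]=[CH:2]/[B:1]1OCCO1`, C2-B1 and C5-H1 have to form, and B1-H1 has to break. As drawn, from left to right, this step is a hydroboration of an alkyne by a free monomeric borane, boron and hydrogen adding to one side over four centres. What are you looking at on the left? One molecule is an alkyne, methoxyacetylene: C5 carries the methoxy group through its oxygen, and C2, at the other end of the triple bond, carries one hydrogen. The other is the borane, a five-membered ring of B1, two oxygens and two methylene carbons, with B1 bonded to both oxygens and to H1. And what is new in the product? You now have a double bond C2-C5 where the alkyne had its triple bond. C2 bears the boron ring and its own hydrogen, C5 bears the methoxy group and the former H1, and as drawn the methoxy group and the boron ring lie on opposite sides of that double bond. Measured from the separated molecules, the two barriers share one level, B3LYP-D3(BJ)/def2-SVP, which also gave geometries and harmonic frequencies; each gas counts as ideal, 1 atm, 298.15 K; in this class two molecules meet at the saddle point. To reach a free energy of activation the electronic barrier is corrected for zero-point energy, for thermal enthalpy and, through minus the temperature times its change, for entropy. +11.9 kcal/mol: that is the correction of this step, whose barrier is 24.0 kcal/mol in electronic energy and 35.9 kcal/mol in free energy. Two molecules become one unit at the saddle point, so free motion turns into vibration: the entropy term alone comes to +12.5 kcal/mol. 76 steps counted for the class: a median correction of +13.5 kcal/mol, four in five between +10.9 kcal/mol and +14.5 kcal/mol; this step's correction lies inside that range. Adding 13.5 kcal/mol to the electronic barrier of each of these steps gave the one in free energy to within 2.6 kcal/mol in at least four cases in five: the margin to keep. This step's own sum, 37.5 kcal/mol, misses the computed 35.9 kcal/mol by 1.6 kcal/mol: inside the margin.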